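Start with what you can read off the drawing, `C[S@:3](=[O:4])[C:5]1([CH2:9]C#N)CCCCC1>>C[S:3][OH:4].N#C[CH:9]=[C:5]1CCCCC1`: a methyl group and O4 sit on sulfur S3, and S3 is bonded to the ring carbon C5. As drawn, from left to right, this step is a sulfoxide syn elimination. What does the reactant look like beyond that sulfur? The ring is saturated and counts six carbons. What sits on C5? It has S3, two ring neighbours and the side-chain carbon C9, and it carries no hydrogen. And on C9? You find the cyano group and two hydrogens, one of them the named H9. S3 is drawn with a defined configuration in the reactant.

What stands on the product side? You have two separate molecules. In the small one, S3 carries the methyl group and O4, and O4 carries the former H9. The other is an alkene: C9, with its cyano group and one hydrogen, is joined by a double bond to the ring carbon C5. Which bonds are new, and which are gone? H9-O4 is a new bond, and H9 passes to O4 from C9, so H9-C9 breaks. C5-S3 breaks as well. C9-C5 rises to a double bond, and S3-O4 drops to a single bond.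

The geometries come from B3LYP-D3(BJ)/def2-SVP and stay the same at both levels; electronic energies in the gas phase are used throughout; reaction energies are differences between the separate, relaxed molecules of the two sides. The reaction energy of this step is 7.5 kcal/mol at B3LYP-D3(BJ)/def2-SVP, 11.5 kcal/mol at B3LYP-D3(BJ)/def2-TZVP: a shift of +4.0 kcal/mol. Over 121 counted steps of this class, shifts run from +2.9 kcal/mol to +6.1 kcal/mol in eight cases of ten, with a median of +4.7 kcal/mol; this step is not among those counted; it lies inside that span. For a further step in this class, add 4.7 kcal/mol to the value at B3LYP-D3(BJ)/def2-SVP, and the result estimates that step's reaction energy at B3LYP-D3(BJ)/def2-TZVP; 1.8 kcal/mol is the margin (how far that span reaches from its median); that margin is on the change of level alone. On this step: 7.5 kcal/mol plus 4.7 kcal/mol gives 12.2 kcal/mol; the value computed at B3LYP-D3(BJ)/def2-TZVP is 11.5 kcal/mol; the two values lie 0.7 kcal/mol apart, inside the margin; taken over unchanged, the value at B3LYP-D3(BJ)/def2-SVP would lie 4.0 kcal/mol from the one at B3LYP-D3(BJ)/def2-TZVP.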